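`COC(=O)[C:6]1=[C:8]([N+](=O)[O-])[CH2:7][N:5]=[N:3][CH2:1]1`

The methyl ester group sits on C6 and the nitro group on C8, and a double bond joins these two carbons in a six-membered ring. Next to them stand two methylene carbons, C1 beside C6 and C7 beside C8. Each of these is joined to one nitrogen, C1 to N3 and C7 to N5, and N3 and N5 share a double bond. As drawn, the reaction is `COC(=O)[C:6]1=[C:8]([N+](=O)[O-])[CH2:7][N:5]=[N:3][CH2:1]1>>COC(=O)[C:6]([C:8]([N+](=O)[O-])=[CH2:7])=[CH2:1].[N:5]#[N:3]`.

As drawn, from left to right, this step is a retro-Diels-Alder loss of dinitrogen from a 3,6-dihydropyridazine to a diene.

Two bonds break, C7-N5 and C1-N3. C7-C8 and C6-C1 rise to double bonds, C8-C6 drops to a single bond, and N3-N5 becomes the triple bond of dinitrogen.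

The forecaster pictured both carbon-nitrogen bonds breaking in a single allowed step. The forecaster assumed a barrier typical of nitrogen loss from such a ring. It reasoned that the ester and nitro groups would pull the barrier slightly below the unsubstituted case. The forecaster reasoned that the very strong triple bond of dinitrogen would be the main driving force of the reaction. It thought that conjugation in the new diene would add to that.

How high is the climb out of this ring? The level is ωB97M-V/def2-TZVP//B3LYP-D3(BJ)/def2-SVP in the gas phase and the energies are given in electronic energy, unless something else is named; a barrier is counted from the reactant at its lowest located minimum. The calculation gives an 11.3 kcal/mol barrier in electronic energy above the reactant at its lowest located minimum at ωB97M-V/def2-TZVP//B3LYP-D3(BJ)/def2-SVP in the gas phase. As for the climb, the blind forecast of 31.0 kcal/mol for the barrier in electronic energy above the reactant at its lowest located minimum at ωB97M-V/def2-TZVP//B3LYP-D3(BJ)/def2-SVP in the gas phase came out 19.7 kcal/mol too high.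

Next comes a 9.5 kcal/mol barrier in electronic energy with zero-point energy above the reactant at its lowest located minimum at ωB97M-V/def2-TZVP//B3LYP-D3(BJ)/def2-SVP in the gas phase, and after it a 9.6 kcal/mol barrier in enthalpy above the reactant at its lowest located minimum at ωB97M-V/def2-TZVP//B3LYP-D3(BJ)/def2-SVP in the gas phase. The step after that is a 9.5 kcal/mol barrier in free energy (harmonic, 1 atm) above the reactant at its lowest located minimum at ωB97M-V/def2-TZVP//B3LYP-D3(BJ)/def2-SVP in the gas phase, and with the other standard state comes a 9.5 kcal/mol barrier in free energy (harmonic, 1 M) above the reactant at its lowest located minimum at ωB97M-V/def2-TZVP//B3LYP-D3(BJ)/def2-SVP in the gas phase.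

The treatment of low modes after Grimme places each vibration's entropy between that of a harmonic oscillator and that of a free rotor, closer to the rotor the softer the vibration, while zero-point energy and enthalpy stay harmonic. With that treatment the figures are a 9.4 kcal/mol barrier in free energy (low modes after Grimme, 1 atm) above the reactant at its lowest located minimum at ωB97M-V/def2-TZVP//B3LYP-D3(BJ)/def2-SVP in the gas phase and a 9.4 kcal/mol barrier in free energy (low modes after Grimme, 1 M) above the reactant at its lowest located minimum at ωB97M-V/def2-TZVP//B3LYP-D3(BJ)/def2-SVP in the gas phase.

The same structures can also be scored by other methods. Keeping the structures of the saddle point and of the minima on both sides as B3LYP-D3(BJ)/def2-SVP gave them, the barrier in electronic energy above the reactant at its lowest located minimum in the gas phase is 9.2 kcal/mol at B3LYP-D3(BJ)/def2-SVP, 7.5 kcal/mol at B3LYP-D3(BJ)/def2-TZVP, 10.0 kcal/mol at M06-2X/def2-TZVP, 12.6 kcal/mol at ωB97X-D/6-311+G(d,p) and 11.3 kcal/mol at ωB97M-V/def2-TZVP. In electronic energy in the gas phase, the change from B3LYP-D3(BJ)/def2-SVP to B3LYP-D3(BJ)/def2-TZVP//B3LYP-D3(BJ)/def2-SVP lowers the barrier, counted from the reactant at its lowest located minimum, by 1.7 kcal/mol. In electronic energy in the gas phase, the change from B3LYP-D3(BJ)/def2-SVP to M06-2X/def2-TZVP//B3LYP-D3(BJ)/def2-SVP moves the barrier, counted from the reactant at its lowest located minimum, by 0.8 kcal/mol, which counts as about the same. In electronic energy in the gas phase, the change from B3LYP-D3(BJ)/def2-SVP to ωB97X-D/6-311+G(d,p)//B3LYP-D3(BJ)/def2-SVP raises the barrier, counted from the reactant at its lowest located minimum, by 3.3 kcal/mol.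

Past the saddle point stand the diene and dinitrogen. The calculation closes the step with a reaction energy of -41.2 kcal/mol in electronic energy between the minima at the two ends of the path at ωB97M-V/def2-TZVP//B3LYP-D3(BJ)/def2-SVP in the gas phase. Beside it stand a reaction energy of -35.4 kcal/mol in electronic energy between the minima at the two ends of the path at B3LYP-D3(BJ)/def2-SVP in the gas phase and a reaction energy of -39.7 kcal/mol in electronic energy between the separate, relaxed molecules of the two sides at ωB97M-V/def2-TZVP//B3LYP-D3(BJ)/def2-SVP in the gas phase. The blind forecast of -36.0 kcal/mol for the reaction energy in electronic energy between the separate, relaxed molecules of the two sides at ωB97M-V/def2-TZVP//B3LYP-D3(BJ)/def2-SVP in the gas phase came out 3.7 kcal/mol too high.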